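Student: In `Fc1ccc([N:4]=[N+:3]=[N-:5])cc1.O=C1OC[CH:9]=[CH:2]1>>O=C1OC[C@H:9]2[N:4](c3ccc(F)cc3)[N:3]=[N:5][C@@H:2]12`, which molecule gives electrons to which, and how high is the barrier?

Tutor: Start with the frontier orbitals, and with names for the two molecules: partner A is `[N-:5]=[N+:3]=[N:4]c1ccc(F)cc1`, which bears N3, N4 and N5, and partner B is `O=C1[CH:2]=[CH:9]CO1`, which bears C2 and C9. Partner A has the HOMO of partner A at -6.4 eV at B3LYP-D3(BJ)/def2-SVP and the LUMO of partner A at -1.2 eV at B3LYP-D3(BJ)/def2-SVP. Partner B has the HOMO of partner B at -7.6 eV at B3LYP-D3(BJ)/def2-SVP and the LUMO of partner B at -1.5 eV at B3LYP-D3(BJ)/def2-SVP. Which filled orbital lies closer to the other molecule's empty one? The gap from the HOMO of partner B to the LUMO of partner A at B3LYP-D3(BJ)/def2-SVP, 6.4 eV, is larger than the gap from the HOMO of partner A to the LUMO of partner B at B3LYP-D3(BJ)/def2-SVP, 4.9 eV.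

Now the drawn structures. N4 carries the fluorinated benzene ring and is bonded to N3. N5 stands at the end of the nitrogen chain, and N3 in its middle bears the formal positive charge. In partner B, C2 is bonded to the carbonyl carbon, and C9 to the methylene carbon beside the ring oxygen. Two bonds have to form, N4-C9 and N5-C2, and they close a new ring. C9-C2 drops to a single bond, and so does N4-N3. The step drawn here, read from left to right, is a 1,3-dipolar cycloaddition of an azide to an alkene.

Do the two new bonds close at one pace, or does one run ahead? Where between reactants and product does the saddle point lie? The saddle point shows lengths of 2.07 Å for N4-C9 and 2.12 Å for N5-C2 at the transition state. The product has N4-C9 at 1.46 Å at the product end of the path and N5-C2 at 1.49 Å. By bond order is meant the Wiberg bond order in the IAO basis, by charge the IAO charge, at B3LYP-D3(BJ)/def2-SVP. The bond order of N4-C9 at the transition state, 0.38, and that of N5-C2, 0.37, are about the same. On average the two forming bonds stand at 38% of their change in bond order at the transition state. Along the path N4-C9 and N5-C2 change together, and the calculation assigns a synchronicity of 0.98 at the transition state. The path has a single stage, and the transition state is early. At the saddle point, the bonds drawn double in the reactants carry a C9-C2 bond order of 1.44 at the transition state and an N4-N3 bond order of 1.36.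

Back to your first question: has charge passed between the molecules on the way up? At the saddle point the calculation finds a net charge of 0.00 e on partner A at the transition state and a net charge of 0.00 e on partner B at the transition state.

Now the height of the climb. The setting, unless another is named: electronic energy, ωB97M-V/def2-TZVP//B3LYP-D3(BJ)/def2-SVP, the gas phase, with a barrier measured from the complex of the two partners. The calculation gives a 25.3 kcal/mol barrier at ωB97M-V/def2-TZVP//B3LYP-D3(BJ)/def2-SVP in the gas phase, in electronic energy, above the complex of the two partners. What does it cost to bend each partner into its saddle-point shape? The electronic distortion energy of partner A at B3LYP-D3(BJ)/def2-SVP in the gas phase, 22.8 kcal/mol, is larger than that of partner B, 8.9 kcal/mol. On the other side of the ledger stands an electronic interaction energy of -18.1 kcal/mol between the two distorted partners at the transition state at B3LYP-D3(BJ)/def2-SVP in the gas phase. And where does the step end? The path finishes with a reaction energy of -17.8 kcal/mol at ωB97M-V/def2-TZVP//B3LYP-D3(BJ)/def2-SVP in the gas phase, in electronic energy, between the minima at the two ends of the path.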